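Student: I have this reaction, `[N-:4]=[N+:7]=[O:2].CC(C)O[CH:1]=[CH2:5]>>CC(C)O[C@@H:1]1[O:2][N:7]=[N:4][CH2:5]1`: how high is its barrier, and what does its transition state look like?

Tutor: On first sight of these structures the forecaster thought of nitrous oxide as a very poor dipole. It reasoned that its pi system would be strongly bound and that bending the linear molecule toward a five-membered ring should be costly.

Let us pause and read the drawing carefully, since everything else rests on it. As drawn, from left to right, this step is a 1,3-dipolar cycloaddition of nitrous oxide to an alkene. Partner A is `[N-:4]=[N+:7]=[O:2]`, which bears O2, N4 and N7, and partner B is `[CH2:5]=[CH:1]OC(C)C`, which bears C1 and C5. In the product, O2 is joined to C1, which carries the isopropoxy group, and N4 is joined to C5, the methylene end of the alkene. So O2-C1 and N4-C5 are the two bonds that form. The ring drawn in the product has five atoms: C1, O2, N7, N4 and C5.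

Now back to the forecaster, who had only this drawing to go on. The forecaster reasoned that the alkoxy group on C1 would push electron density onto C5. It expected the strong polarization of the vinyl ether to make the transition state markedly asynchronous. It expected N4-C5 to be the shorter of the two forming bonds there, and it expected O2-C1 to lag at a longer distance. The forecaster reasoned that the loss of translational and rotational entropy on bringing two molecules together should add to the free-energy barrier. It expected the distortion cost of nitrous oxide to push that barrier further. It reasoned that a quite exergonic reaction should have no late transition state. The forecaster concluded that the distortion of the dipole would put the transition state in the central region.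

With that in mind, we can turn to the calculation and take your questions one at a time. Throughout, the level is ωB97M-V/def2-TZVP//B3LYP-D3(BJ)/def2-SVP in the gas phase, the energies are given in free energy (harmonic, 1 M) and a barrier is counted from the separated molecules, unless something else is named.

Let us begin at the saddle point itself, which carries a single imaginary frequency of 426i cm-1. The path has a single stage. At the transition state the reacting atoms form a ring of five atoms. Take the carbon-nitrogen contact now: the optimised structure has N4-C5 measuring 1.97 Å at the transition state. The forecast of 2.05 Å for N4-C5 is 0.08 Å longer than the calculated value and counts as a hit. For the carbon-oxygen contact, the geometry shows O2-C1 measuring 2.23 Å. The forecast of 2.40 Å for O2-C1 is 0.17 Å longer than the calculated value. Follow the path on to the product and you reach N4-C5 measuring 1.47 Å at the product end of the path and O2-C1 measuring 1.43 Å.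

Next, consider the frontier orbitals of the pair. Of the two possible pairings across the partners, the gap from the HOMO of partner A to the LUMO of partner B at B3LYP-D3(BJ)/def2-SVP, 10.2 eV, is larger than the gap from the HOMO of partner B to the LUMO of partner A at B3LYP-D3(BJ)/def2-SVP, 5.6 eV.

What does it cost to bring the two molecules into the shape of the saddle point? The electronic distortion energy of partner A at B3LYP-D3(BJ)/def2-SVP in the gas phase, 35.3 kcal/mol, is larger than that of partner B, 8.4 kcal/mol. Put the pieces of that energy side by side and you can check the arithmetic for yourself: the 35.3 kcal/mol of electronic energy to distort partner A, the 8.4 kcal/mol of electronic energy to distort partner B and the electronic interaction energy of -23.5 kcal/mol between them add up to the barrier of 20.2 kcal/mol in electronic energy above the separated molecules at B3LYP-D3(BJ)/def2-SVP in the gas phase.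

That brings us to your first question. For the climb from the separated molecules, the calculation arrives at a barrier that comes to 34.8 kcal/mol in free energy (harmonic, 1 M) above the separated molecules at ωB97M-V/def2-TZVP//B3LYP-D3(BJ)/def2-SVP in the gas phase. The blind forecast of 30.0 kcal/mol for the barrier in free energy (harmonic, 1 M) above the separated molecules at ωB97M-V/def2-TZVP//B3LYP-D3(BJ)/def2-SVP in the gas phase lies 4.8 kcal/mol under the calculated value.

Your second question needs one definition: by bond order is meant the Wiberg bond order in the IAO basis, by charge the IAO charge, at B3LYP-D3(BJ)/def2-SVP. With that settled, the saddle point has a bond order of 0.47 for N4-C5 at the transition state beside a bond order of 0.24 for O2-C1. Among the bonds already present in the two molecules, the same structure has a bond order of 1.37 for O2-N7, a bond order of 1.43 for C1-C5 and a bond order of 2.07 for N4-N7. Returning to the new bonds, N4-C5 has made 47% of its change in bond order, and O2-C1 has made 26% of its change in bond order. The motion across the saddle point tells a related story: of the stretching of the two forming bonds in the imaginary mode, N4-C5 makes up 68%. The two forming bonds have made 37% of their change in bond order on average at the transition state. As to the look of the saddle point, the blind forecast that the transition state would be central does not hold: the transition state is early.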